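Which bonds have to be made and broken can be read between the labelled atoms of the reaction as drawn: `Clc1ccc([C:3]#[N+:9][S-:7])cc1.CC(C)(C)[C:1]#[CH:2]>>CC(C)(C)[c:1]1[s:7][n:9][c:3](-c2ccc(Cl)cc2)[cH:2]1`. The step drawn here, read from left to right, is a 1,3-dipolar cycloaddition of a nitrile sulfide to an alkyne. Two new bonds are needed: C3-C2 and S7-C1. C3-N9, drawn as a triple bond in the nitrile sulfide, and C2-C1, drawn as a triple bond in the alkyne, both end up as bonds of the new ring. The nitrile sulfide is a chain of three atoms, C3, N9 and S7, with a formal plus charge on N9 and a formal minus charge on S7. C3 carries a para-chlorophenyl ring, with the chlorine on the ring carbon opposite the point of attachment. The second molecule is a terminal alkyne, tert-butylacetylene. Its C2 carries a hydrogen, and its C1 carries a tert-butyl group, three methyl groups on one carbon. The drawing pairs the ends in one way: the aryl-bearing C3 takes the hydrogen-bearing C2, and S7 takes the tert-butyl-bearing C1. The product is an isothiazole, a five-membered ring of one sulfur, one nitrogen and three carbons, and it is drawn with no formal charges. C2, with its hydrogen, ends up between the two substituted ring carbons, C3 and C1. All barriers rest on electronic energies from B3LYP-D3(BJ)/def2-SVP; each barrier stands above the separated molecules; nothing was optimised in a solvent model: the gas-phase geometries are kept, and the energy in such a model is computed on them as they are. The barrier of this step is 6.4 kcal/mol in the gas phase, 7.8 kcal/mol in a conductor-like polarizable continuum model of toluene: the change of medium shifts the barrier by +1.4 kcal/mol. In the class as counted, 413 steps, the barrier shifts by a median of +1.3 kcal/mol, in eight of ten steps by +1.0 kcal/mol to +2.0 kcal/mol; this step belongs to those counted and lies within that span. Where a further step of this class comes in, the class's rule gives that step's barrier in the conductor-like model of toluene as the one in the gas phase plus 1.3 kcal/mol; the margin that goes with the estimate is 0.7 kcal/mol, the span's greatest distance from the median; the margin tells how well the one medium's barrier can stand in for the other's, nothing on the continuum model's accuracy; with 0.7 kcal/mol of margin on 1.3 kcal/mol, eight cases of ten share the sign of the shift, while its size runs from +1.0 kcal/mol to +2.0 kcal/mol. On the present step 6.4 kcal/mol plus 1.3 kcal/mol comes out at 7.7 kcal/mol, while the conductor-like model of toluene gives 7.8 kcal/mol; the gap, 0.1 kcal/mol, lies inside the margin; without the 1.3 kcal/mol of the rule the gap is 1.4 kcal/mol.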